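`C=[C:1](C)[N:4](C)/[C:5](N)=[N:3]/N`

C1-N3 forms. N4-C1 breaks. The reaction as drawn is `C=[C:1](C)[N:4](C)/[C:5](N)=[N:3]/N>>C=[C:1](C)[N:3](N)/[C:5](N)=[N:4]/C`. The class of this step gathers steps that start from one molecule, drawn from two public data sets and recomputed alike, in each of which, as here, a carbon-nitrogen bond forms, a carbon-nitrogen bond breaks, a carbon-nitrogen single bond becomes a double bond and a carbon-nitrogen double bond becomes a single bond. Of a structure only the changing bonds, and which of them have an atom in common, decide on membership; 9 non-hydrogen atoms is the largest member's size. The reactant is an open chain with no ring in it and no formal charge. C5 is a carbon bearing three nitrogens: N4 and an amino group by single bonds, and N3 by a double bond. N4 has three carbon neighbours: C5, a methyl group and C1. C1 is one end of a carbon-carbon double bond; it bears a methyl group of its own, and the other end of that double bond is a methylene group, which gives N4 an isopropenyl group. N3 bears an amino group, and its one other neighbour is C5. Along the chain, N4 and C5 stand between C1 and N3. At the saddle point C1, N3, C5 and N4 form a ring of four atoms. N4-C5 rises to a double bond and C5-N3 drops to a single bond. New in the product is the isopropenyl group on N3, which now bears C1, C5 and its amino group, while N4 bears its methyl group and the double bond to C5. On geometries from B3LYP-D3(BJ)/def2-SVP throughout: electronic energies in the gas phase, with barriers from the minimum at the reactant end of the path. Between B3LYP/def2-SVP and B3LYP-D3(BJ)/def2-SVP this step's barrier moves by -0.1 kcal/mol: from 46.1 kcal/mol to 46.0 kcal/mol. The 83 steps of its class computed alike show 0.0 kcal/mol in the median for that change, eight of ten between -0.8 kcal/mol and +0.7 kcal/mol: this step lies inside that span. A small median move, 0.0 kcal/mol: the allowance is what to mind; what carries over to a next step computed alike is the barrier at B3LYP/def2-SVP plus the class's median, with an allowance of 0.8 kcal/mol, as an estimate of the barrier at B3LYP-D3(BJ)/def2-SVP: of the steps counted, eight of ten or more bear that out. This step's own barriers, 46.1 kcal/mol at B3LYP/def2-SVP and 46.0 kcal/mol at B3LYP-D3(BJ)/def2-SVP, differ by 0.1 kcal/mol; the class's median added gives a sum of 46.1 kcal/mol, 0.1 kcal/mol away: within the allowance. This step is one of the 83 steps counted.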